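Faced with `Fc1cc(F)cc(/[C:7]([CH:9]=[CH2:4])=[CH:6]/[CH:8]=[CH:1]\[CH3:2])c1>>Fc1cc(F)cc([C:7](=[CH:9]/[CH3:4])/[CH:6]=[CH:8]\[CH:1]=[CH2:2])c1`, the forecaster thought of one hydrogen moving from end to end of a conjugated chain. As drawn, from left to right, this step is a [1,7]-sigmatropic hydrogen shift.

Reading the drawing for my own notes. C2 is the methyl carbon on C1, and it carries the travelling atom H2. C4 is the methylene end at the other terminus of the chain, which runs C1, C8, C6, C7, C9, C4, with double bonds between C1 and C8, between C6 and C7, and between C9 and C4. The difluorophenyl ring hangs on C7, and no bond of the ring is among those that change. The bond H2-C4 forms and H2-C2 breaks. Around them the drawn double bonds move over by one place: C2-C1, C8-C6 and C7-C9 rise to double bonds, and C1-C8, C6-C7 and C9-C4 drop to single bonds. The product is again a chain of alternating double and single bonds, with C4 now the methyl carbon, C2 the methylene end and the ring still on C7. Each side has one terminal double bond, one double bond with two carbon substituents and one with three.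

The forecaster judged reactant and product to be closely matched. It concluded that the transition state would be central. The forecaster expected H2 to sit midway between C2 and C4. Both stretched carbon-hydrogen distances were expected to come out alike, and the forecaster guessed one value for the pair. The forecaster pictured the chain coiling so that C2 and C4 could approach each other. It reasoned that a wide cyclic array through these atoms would carry delocalization and ease the climb. It guessed a figure for the barrier on those grounds.

Now the calculation, starting with the two ends of the step. The level is PBE0-D3(BJ)/def2-SVP//B3LYP-D3(BJ)/def2-SVP in the gas phase and the energies are given in electronic energy with zero-point energy, unless something else is named; a barrier is counted from the reactant at its lowest located minimum. Between reactant and product there is a reaction energy in electronic energy with zero-point energy between the separate, relaxed molecules of the two sides at PBE0-D3(BJ)/def2-SVP//B3LYP-D3(BJ)/def2-SVP in the gas phase that comes to 1.3 kcal/mol.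

Next question: how high is the climb for H2 on its way from C2 to C4? The calculation arrives at a barrier in electronic energy with zero-point energy above the reactant at its lowest located minimum at PBE0-D3(BJ)/def2-SVP//B3LYP-D3(BJ)/def2-SVP in the gas phase that comes to 17.7 kcal/mol. The blind forecast of 23.0 kcal/mol for the barrier in electronic energy with zero-point energy above the reactant at its lowest located minimum at PBE0-D3(BJ)/def2-SVP//B3LYP-D3(BJ)/def2-SVP in the gas phase lies 5.3 kcal/mol over the calculated value. The path runs in one stage.

Then the geometry at the top of that climb, one carbon-hydrogen contact at a time. On the side of the methyl carbon, the reactant starts from H2-C2 measuring 1.11 Å at the reactant end of the path, and the saddle point shows H2-C2 measuring 1.37 Å at the transition state. The forecast of 1.42 Å for H2-C2 is 0.05 Å longer than the calculated value and counts as a hit. Now the carbon that receives the atom: the product carries H2-C4 measuring 1.11 Å at the product end of the path, and the saddle point has H2-C4 measuring 1.37 Å at the transition state. The forecast of 1.42 Å for H2-C4 is 0.05 Å longer than the calculated value and counts as a hit.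

What remains is how far the bonding has moved at that point, and two definitions matter for it. The bond orders are of Wiberg's kind, in the IAO basis and the charges are IAO charges, at B3LYP-D3(BJ)/def2-SVP. Along the carbon chain, the bonds drawn single in the reactant show a bond order of 1.37 for C2-C1 at the transition state, a bond order of 1.43 for C8-C6 and a bond order of 1.40 for C7-C9. The ones drawn double there show a bond order of 1.44 for C1-C8, a bond order of 1.36 for C6-C7 and a bond order of 1.38 for C9-C4.

Charges next, each reactant value beside its saddle-point value. The travelling atom has 0.14 e on H2 at the reactant end of the path against 0.16 e on H2 at the transition state. The carbon it leaves has -0.39 e on C2 at the reactant end of the path against -0.33 e on C2 at the transition state. The carbon it reaches has -0.27 e on C4 at the reactant end of the path against -0.33 e on C4 at the transition state.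

Back to the two bonds to the travelling atom. The calculation assigns a bond order of 0.45 for H2-C2 and a bond order of 0.45 for H2-C4. H2-C2 stands at 52% of its change in bond order, and H2-C4 stands at 48% of its change in bond order. The two forming and breaking bonds have made 50% of their change in bond order on average. The pair has a synchronicity of 0.96 at the transition state. The blind forecast that the transition state would be central holds: the saddle point is central. On the same geometries the more reliable ωB97M-V/def2-TZVP puts this step's barrier 7.6 kcal/mol higher than PBE0-D3(BJ)/def2-SVP does.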